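In `COC(=O)[C:6]1=[C:3](c2cccnc2)[C@@H:8]2O[C@H:2]1[CH:1]=[CH:4]2>>COC(=O)[c:6]1[c:3](-c2cccnc2)[cH:8]o[cH:2]1.[CH:4]#[CH:1]`, C8-C4 and C2-C1 have to break, and the bonds to be made are new pi bonds along C8-C3, C6-C2 and C1-C4. The step drawn here, read from left to right, is a retro-Diels-Alder loss of an alkyne from a 7-oxanorbornadiene to a furan. The reactant `COC(=O)[C:6]1=[C:3](c2cccnc2)[C@H:8]2[CH:4]=[CH:1][C@@H:2]1O2` is a bicyclic ether. C8 and C2 are its bridgehead carbons, each bearing one hydrogen, and a single oxygen atom bridges them. Two carbon bridges also link these bridgeheads. One runs from C8 through C3 and C6 to C2, with C3 and C6 joined by a double bond. The other runs from C8 through C4 and C1 to C2, with C4 and C1 also joined by a double bond. The two carbon bridges and the two bridgeheads make up a six-membered ring. C3 bears a pyridine ring, bonded through a ring carbon separated from the ring nitrogen by one further carbon. C6 bears the methyl ester group, bonded through its carbonyl carbon. C4 and C1 each bear one hydrogen and no other substituent. Cleavage of C8-C4 and C2-C1 removes this unsubstituted bridge as one unit, and C1-C4 rises to a triple bond in the departing `C#C`. In the remaining fragment, C8-C3 and C6-C2 each rise to a double bond, while C3-C6 drops to a single bond. The new ring is the five-membered furan of `COC(=O)[c:6]1[cH:2]o[cH:8][c:3]1-c1cccnc1`, in which the oxygen stands between C8 and C2, each still bearing its hydrogen, and the pyridine ring on C3 neighbours the ester group on C6. Counted from the reactant at its lowest located minimum: electronic energies, gas phase, geometries from B3LYP-D3(BJ)/def2-SVP throughout. At B3LYP-D3(BJ)/def2-SVP this step's barrier is 40.3 kcal/mol, at B3LYP-D3(BJ)/def2-TZVP 37.9 kcal/mol: a move by -2.4 kcal/mol. That move has a median of -1.6 kcal/mol in its class (153 steps computed alike) and runs from -2.4 kcal/mol to -1.2 kcal/mol in eight of ten: this step lies at the lower edge of that span. Add the class's median to a barrier at B3LYP-D3(BJ)/def2-SVP: in eight of ten or more of these steps the sum lay within 0.8 kcal/mol of the barrier at B3LYP-D3(BJ)/def2-TZVP; on a next step of the class allow for as much. This step's own sum, 38.7 kcal/mol, misses its barrier at B3LYP-D3(BJ)/def2-TZVP by 0.8 kcal/mol: within the allowance.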